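`O=C(C(F)(F)F)[C:3]#[N+:2][S-:9].C1CC1[C:1](C1CC1)=[O:8]`

Start with the groups at the reacting atoms: C3 carries a carbonyl group that bears a trifluoromethyl group, and C1 carries two cyclopropyl rings, as you can read here: `O=C(C(F)(F)F)[C:3]#[N+:2][S-:9].C1CC1[C:1](C1CC1)=[O:8]>>O=C(C(F)(F)F)[C:3]1=[N:2][S:9][O:8][C:1]1(C1CC1)C1CC1`.

The step drawn here, read from left to right, is a 1,3-dipolar cycloaddition of a nitrile sulfide to a carbonyl group. This way round is one of two ways in which these two partners could add; calculation alone does not settle which way such partners take in an experiment.

What do you have on the left? One partner holds a chain of three atoms, C3, N2 and S9: C3 is triple-bonded to N2, N2 carries a formal positive charge, and S9 at the end of the chain carries a formal negative charge. The other partner is dicyclopropyl ketone, with a double bond between C1 and O8. And on the right? You have one molecule, a five-membered ring made of C3, N2, S9, O8 and C1, with no formal charges drawn on it.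

Which bonds are new? Two bonds form: C3-C1 links the carbon end of the chain to the carbonyl carbon, and S9-O8 links the sulfur end to the carbonyl oxygen. Which bonds are gone? None is gone outright: C1-O8 drops to a single bond, and C3-N2, a triple bond on the left, is a double bond on the right. How many neighbours does C1 have on the right? Four, each held by a single bond: O8, C3 and one carbon of each cyclopropyl ring. And S9? It has two neighbours, N2 and O8.

Reaction energies are differences between the separate, relaxed molecules of the two sides; one set of geometries, optimised at B3LYP-D3(BJ)/def2-SVP, serves both levels; the energies are electronic, in the gas phase. From B3LYP-D3(BJ)/def2-SVP to ωB97M-V/def2-TZVP this step's reaction energy goes from -14.4 kcal/mol to -27.6 kcal/mol, a shift of -13.2 kcal/mol. Among the 67 steps counted for this class, the median shift is -8.3 kcal/mol, with eight of ten between -10.0 kcal/mol and -6.8 kcal/mol; not among those counted, this step lies under that span. For a further step of this class, take 8.3 kcal/mol off its reaction energy at B3LYP-D3(BJ)/def2-SVP to estimate the one at ωB97M-V/def2-TZVP, allowing 1.7 kcal/mol, as far as that span reaches from the median; that margin is on the change of level alone. Applied to this step, the rule turns -14.4 kcal/mol into -22.7 kcal/mol (less 8.3 kcal/mol), where ωB97M-V/def2-TZVP gives -27.6 kcal/mol; the two values lie 4.9 kcal/mol apart, outside the margin; if the 8.3 kcal/mol is left out, the gap comes to 13.2 kcal/mol.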